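The ring of atoms in which the bonds change is five atoms around, and the labels in `[N-:2]=[N+:3]=[O:7].CC(C)C[CH:9]=[CH2:8]>>CC(C)C[C@@H:9]1[N:2]=[N:3][O:7][CH2:8]1` name them: N2, N3, O7, C8 and C9.

The step drawn here, read from left to right, is a 1,3-dipolar cycloaddition of nitrous oxide to an alkene.

What does each molecule on the left bring? Nitrous oxide, `[N-:2]=[N+:3]=[O:7]`, is drawn as an open chain with N3 in the middle, a negative formal charge on N2 and a positive one on N3. The alkene, `[CH2:8]=[CH:9]CC(C)C`, has its double bond between C8 and C9: C8 is a methylene end, and C9 carries an isobutyl group.

What stands on the right? One molecule, `CC(C)C[C@H]1CON=N1`: a five-membered ring of one oxygen, two nitrogens and two carbons, with no formal charge on any atom.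

Which bonds are new? Two bonds form: O7-C8 joins the oxygen end of the chain to the methylene end, and N2-C9 joins the nitrogen end to the substituted carbon.

Which bonds are gone? None breaks. O7-N3 drops to a single bond, and C8-C9 drops to a single bond.

What is new at the substituted carbon? C9 is a stereocentre in the product, drawn with one configuration.

The class is one in which two molecules become one; the geometries, the harmonic frequencies and the energies all come from one level, B3LYP-D3(BJ)/def2-SVP in the gas phase; each reaction energy is the difference between the separate, relaxed molecules of the two sides: what the product side has, less what the reactant side has. For this step the calculation gives a reaction energy of -7.7 kcal/mol in electronic energy and of -4.2 kcal/mol with zero-point energy: its correction is +3.5 kcal/mol.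

Joining two molecules into one turns part of their free motion into vibrations; each vibration holds zero-point energy even at absolute zero, and the product side carries more of that energy. Whatever the class, over 22,029 computed steps in which two molecules become one, the largest with 28 non-hydrogen atoms, the median of the corrections is +4.5 kcal/mol and four in five fall between +3.4 kcal/mol and +5.6 kcal/mol; for a step whose class is not counted, that gives: electronic reaction energy plus 4.5 kcal/mol, margin 1.1 kcal/mol. That margin comes from the classes counted, most of them cycloadditions, and holds less often outside them.

Among 152 counted steps of this class the median correction is +3.0 kcal/mol; +2.5 kcal/mol to +3.4 kcal/mol holds four in five; this step lies over that range. To estimate the reaction energy with zero-point energy of a further step of this class, add 3.0 kcal/mol to its electronic reaction energy and allow 0.5 kcal/mol, as far as that range reaches from the median; the margins told here describe the correction's spread, not the reaction energy's accuracy.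

Here the rule by the count of molecules yields -3.2 kcal/mol and the calculation -4.2 kcal/mol: a gap of 1.0 kcal/mol, inside that rule's margin of 1.1 kcal/mol. With the class known, -7.7 kcal/mol plus 3.0 kcal/mol comes to -4.7 kcal/mol, which leaves 0.5 kcal/mol to the computed -4.2 kcal/mol, inside the class's margin of 0.5 kcal/mol; on this step the class's rule is the closer of the two; a step beyond the end of the class's range that lies nearer the median can still lie inside the class's margin, which is that range's longer side.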